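In the step `C[N+:9](C)([C@@H:4](c1ccc(Br)cc1)[CH:2]=[CH2:8])[O-:7]>>C[N:9](C)[O:7][CH2:8]/[CH:2]=[CH:4]\c1ccc(Br)cc1`, the nitrogen N9 carries a positive formal charge and bears two methyl groups, the oxygen O7 and the carbon C4, while O7 carries a negative formal charge. The step drawn here, read from left to right, is a [2,3]-Meisenheimer rearrangement of an allylic amine oxide. C4 is a stereocentre as drawn and bears one hydrogen, a para-bromophenyl group and the vinyl group made up of C2 and C8, with C8 as its methylene end. O7 and C8 stand at the two ends of the chain O7, N9, C4, C2, C8. C8-O7 forms and C4-N9 breaks; C8-C2 drops to a single bond and C2-C4 rises to a double bond. The stereocentre at C4 is lost. In the product, N9 is a neutral amine nitrogen bearing the two methyl groups and O7, C8 is a methylene group on O7, and C4 is an alkene carbon bearing the aryl group and one hydrogen. The new double bond is drawn with C8 and the aryl group cis to each other. Electronic energies in the gas phase, barriers from the reactant at its lowest located minimum; both levels on geometries from B3LYP-D3(BJ)/def2-SVP. From B3LYP-D3(BJ)/def2-SVP to B3LYP-D3(BJ)/def2-TZVP this step's barrier goes from 11.1 kcal/mol to 12.5 kcal/mol: by +1.4 kcal/mol. In its class, 33 steps computed alike, the same change comes to +2.4 kcal/mol in the median and to between +1.1 kcal/mol and +3.2 kcal/mol in eight of ten: this step lies inside that span. The barrier at B3LYP-D3(BJ)/def2-TZVP of a next step computed alike is estimated by its barrier at B3LYP-D3(BJ)/def2-SVP with the class's median added, give or take 1.3 kcal/mol: of the steps counted, eight of ten or more bear that out. This step's own barriers, 11.1 kcal/mol at B3LYP-D3(BJ)/def2-SVP and 12.5 kcal/mol at B3LYP-D3(BJ)/def2-TZVP, differ by 1.4 kcal/mol; with the median added the sum reads 13.5 kcal/mol and misses by 1.0 kcal/mol: within the allowance. This step is one of the 33 steps counted. B3LYP-D3(BJ)/def2-TZVP puts this step's barrier too low: on the same geometries ωB97M-V/def2-TZVP gives 22.7 kcal/mol.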